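The reactant `CO[C:4]1=[C:8](OC)[C@H:5](C(F)F)[C:9]1=O` is a four-membered carbocycle with a ketone in the ring. The carbonyl carbon is C9, and its ring neighbours are C4 and C5. C4 carries a methoxy group and is double-bonded to C8, which carries the second methoxy group. C5 carries one hydrogen and the difluoromethyl group, and it is bonded to both C8 and C9.

As drawn, the reaction is `CO[C:4]1=[C:8](OC)[C@H:5](C(F)F)[C:9]1=O>>CO[C:4](/[C:8](OC)=[CH:5]/C(F)F)=[C:9]=O`. The step drawn here, read from left to right, is an electrocyclic ring opening of a cyclobutenone to a vinylketene. Reading the two sides against each other, C9-C5 breaks. C9-C4 rises to a double bond. C8-C5 rises to a double bond, and C4-C8 drops to a single bond. The right-hand side is an open chain, with C9 at one end and the difluoromethyl group at the other, while the methoxy groups stay on C4 and C8.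

The barrier of this step belongs to one saddle point, and yet it can be quoted as several numbers, each of them correct. How high does that saddle point stand above the reactant? What does each level of theory return on the same geometries? How far does a continuum solvent move the value? And where does the step end, in energy, relative to its start?

Here the level is ωB97M-V/def2-TZVP//B3LYP-D3(BJ)/def2-SVP in the gas phase, energies are told in electronic energy and a barrier is measured from the reactant at its lowest located minimum, save where something else is named. The calculation gives the step a 30.3 kcal/mol barrier in electronic energy above the reactant at its lowest located minimum at ωB97M-V/def2-TZVP//B3LYP-D3(BJ)/def2-SVP in the gas phase.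

The geometries can stay while the method for the energy changes. With the saddle point and the minima on both sides kept as optimised at B3LYP-D3(BJ)/def2-SVP, the barrier in electronic energy above the reactant at its lowest located minimum in the gas phase comes to 27.5 kcal/mol at B3LYP-D3(BJ)/def2-SVP, 27.2 kcal/mol at B3LYP-D3(BJ)/6-31G(d), 29.0 kcal/mol at PBE0-D3(BJ)/def2-TZVP and 30.3 kcal/mol at ωB97M-V/def2-TZVP. Two of these levels can be set against the level of the geometries. From B3LYP-D3(BJ)/def2-SVP to B3LYP-D3(BJ)/6-31G(d)//B3LYP-D3(BJ)/def2-SVP the barrier, counted from the reactant at its lowest located minimum, moves by 0.3 kcal/mol: the two values count as about the same; both barriers are in electronic energy in the gas phase. For the second comparison, from B3LYP-D3(BJ)/def2-SVP to PBE0-D3(BJ)/def2-TZVP//B3LYP-D3(BJ)/def2-SVP the barrier, counted from the reactant at its lowest located minimum, rises by 1.5 kcal/mol; both barriers are in electronic energy in the gas phase.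

The medium comes last, with two solvents, each treated by two continuum models. Going from the gas phase to a conductor-like polarizable continuum model of acetonitrile at B3LYP-D3(BJ)/def2-SVP, in electronic energy, moves the barrier, counted from the reactant at its lowest located minimum, by 0.2 kcal/mol: the two values count as about the same. With the second model of that solvent, going from the gas phase to the SMD (solvation model based on density) continuum model of acetonitrile at B3LYP-D3(BJ)/def2-SVP, in electronic energy, moves the barrier, counted from the reactant at its lowest located minimum, by 0.5 kcal/mol: the two values count as about the same. The other solvent receives the same treatment. Going from the gas phase to a conductor-like polarizable continuum model of toluene at B3LYP-D3(BJ)/def2-SVP, in electronic energy, moves the barrier, counted from the reactant at its lowest located minimum, by 0.2 kcal/mol: the two values count as about the same. With its second model, going from the gas phase to the SMD (solvation model based on density) continuum model of toluene at B3LYP-D3(BJ)/def2-SVP, in electronic energy, moves the barrier, counted from the reactant at its lowest located minimum, by 0.7 kcal/mol: the two values count as about the same.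

The remaining question concerns the far side of the saddle point, where the open chain lies. The step has a reaction energy that comes to 17.1 kcal/mol in electronic energy between the minima at the two ends of the path at B3LYP-D3(BJ)/def2-SVP in the gas phase. The same path has a reaction energy that comes to 18.4 kcal/mol in electronic energy between the minima at the two ends of the path at ωB97M-V/def2-TZVP//B3LYP-D3(BJ)/def2-SVP in the gas phase.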